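The ring of six reacting atoms at the saddle point of `C/[CH:7]=[CH:5]/[CH:9]=[CH:8]/C.FC[CH:4]=[O:6]>>C[C@@H:7]1[CH:5]=[CH:9][C@H:8](C)[O:6][C@@H:4]1CF` runs C7, C5, C9, C8, O6 and C4. As drawn, from left to right, this step is a hetero-Diels-Alder reaction of a diene with a heterodienophile. The diene carries a methyl group on each of its ends, C7 and C8, and the carbonyl group C4-O6 bears a fluoromethyl group on C4. Reading the two sides of the arrow, C7-C4 forms and C8-O6 forms. C5-C9 rises to a double bond, C7-C5 and C9-C8 each drop to a single bond, and C4-O6 drops to a single bond. The product is a six-membered ring with O6 as its one oxygen, a methyl group on C7, a methyl group on C8 and the fluoromethyl group on C4. The transition state is endo.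

The saddle point and the minima on both sides were optimised at B3LYP-D3(BJ)/def2-SVP, and every other level named here is a single point on those geometries. What barrier does the geometry's own level give? What does each of the other levels give for this same saddle point, and what reaction energy belongs to each? The setting, unless another is named: electronic energy, B3LYP-D3(BJ)/def2-SVP, the gas phase, with a barrier measured from the separated molecules.

The geometry's own level places the saddle point at a 14.0 kcal/mol barrier at B3LYP-D3(BJ)/def2-SVP in the gas phase, in electronic energy, above the separated molecules. The first single point on these geometries gives a 22.8 kcal/mol barrier at B3LYP/def2-SVP//B3LYP-D3(BJ)/def2-SVP in the gas phase, in electronic energy, above the separated molecules. Moving to a second functional, the calculation yields an 18.1 kcal/mol barrier at M06-2X/6-311+G(d,p)//B3LYP-D3(BJ)/def2-SVP in the gas phase, in electronic energy, above the separated molecules. A change of basis set then brings a 19.9 kcal/mol barrier at M06-2X/def2-TZVP//B3LYP-D3(BJ)/def2-SVP in the gas phase, in electronic energy, above the separated molecules. A third functional, on the basis set just named, gives a 21.9 kcal/mol barrier at ωB97X-D/def2-TZVP//B3LYP-D3(BJ)/def2-SVP in the gas phase, in electronic energy, above the separated molecules.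

Now the reaction energies, in the same order of levels. The relaxed minima at the geometry's own level are separated by a -28.5 kcal/mol reaction energy at B3LYP-D3(BJ)/def2-SVP in the gas phase, in electronic energy, between the separate, relaxed molecules of the two sides. The first single point gives a -20.7 kcal/mol reaction energy at B3LYP/def2-SVP//B3LYP-D3(BJ)/def2-SVP in the gas phase, in electronic energy, between the separate, relaxed molecules of the two sides. The second functional comes out at a -31.5 kcal/mol reaction energy at M06-2X/6-311+G(d,p)//B3LYP-D3(BJ)/def2-SVP in the gas phase, in electronic energy, between the separate, relaxed molecules of the two sides. Its other basis set yields a -29.9 kcal/mol reaction energy at M06-2X/def2-TZVP//B3LYP-D3(BJ)/def2-SVP in the gas phase, in electronic energy, between the separate, relaxed molecules of the two sides. The third functional gives a -27.1 kcal/mol reaction energy at ωB97X-D/def2-TZVP//B3LYP-D3(BJ)/def2-SVP in the gas phase, in electronic energy, between the separate, relaxed molecules of the two sides.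

How far does each barrier stand from the number at the geometry's own level? That level contains a dispersion term, and its share comes in one clause. At B3LYP-D3(BJ)/def2-SVP, in electronic energy, the D3(BJ) dispersion term lowers the barrier, counted from the separated molecules, by 8.8 kcal/mol. For the second functional with its first basis set, with B3LYP-D3(BJ)/def2-SVP as the reference, M06-2X/6-311+G(d,p)//B3LYP-D3(BJ)/def2-SVP gives a barrier, counted from the separated molecules, that is 4.1 kcal/mol higher, in electronic energy in the gas phase. For the same functional with its other basis set, with B3LYP-D3(BJ)/def2-SVP as the reference, M06-2X/def2-TZVP//B3LYP-D3(BJ)/def2-SVP gives a barrier, counted from the separated molecules, that is 5.9 kcal/mol higher, in electronic energy in the gas phase. For the third functional, with B3LYP-D3(BJ)/def2-SVP as the reference, ωB97X-D/def2-TZVP//B3LYP-D3(BJ)/def2-SVP gives a barrier, counted from the separated molecules, that is 7.9 kcal/mol higher, in electronic energy in the gas phase.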